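`[F:3][C:2][F:9].CC(C)(c1ccccc1)[C:7]#[CH:6]>>CC(C)(c1ccccc1)[C:7]1=[CH:6][C:2]1([F:3])[F:9]`

`[F:3][C:2][F:9].CCC(=O)C(C)(C)[C:7]#[CH:6]>>CCC(=O)C(C)(C)[C:7]1=[CH:6][C:2]1([F:3])[F:9]`

The two reactions drawn here belong to one class: read from left to right, each is an addition of a singlet carbene to an alkyne (a cyclopropene forms).

Same in both: the carbene `[F:3][C:2][F:9]`, where C2 carries F3 and F9, and the terminal alkyne end, where C6 bears the one hydrogen and C7 is the internal carbon. Same too: C7 is bonded to a quaternary carbon with two methyl groups on it. Same bond changes, as drawn: C2 attaches to each alkyne carbon, so C2-C6 forms and C2-C7 forms, and C6-C7 drops to a double bond. No bond breaks as drawn. The one thing swapped is the remaining substituent on that quaternary carbon. In the phenyl member, `[CH:6]#[C:7]C(C)(C)c1ccccc1`, it's a phenyl ring, bonded through a ring carbon. In the propanoyl member, `[CH:6]#[C:7]C(C)(C)C(=O)CC`, it's a propanoyl group, bonded through its carbonyl carbon, with an ethyl group as the carbonyl's other substituent. Either way the group sits on no reacting atom: the quaternary carbon stands between it and C7. Each product is a cyclopropene with a three-membered ring. In that ring, C2 holds F3 and F9, C6 keeps its hydrogen, and C7 holds the quaternary carbon: `CC(C)(C1=CC1(F)F)c1ccccc1` for the phenyl member, `CCC(=O)C(C)(C)C1=CC1(F)F` for the propanoyl member.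

Both kinds of energy rest on the geometries computed at B3LYP-D3(BJ)/def2-SVP, and the harmonic frequencies are computed there too; for either member a barrier is the height above the separated molecules; the barriers are given at B3LYP-D3(BJ)/def2-SVP, in the gas phase, all of them; which barrier is the lower is said only for gaps over 1.0 kcal/mol; for the free energies every molecule counts as an ideal gas at 1 atm and 298.15 K; two freely moving molecules have become one body at the saddle point, which trades translation and rotation for vibration, and the free energy counts this trade where the electronic energy does not. In electronic energy, the phenyl member has a barrier of 5.7 kcal/mol and the propanoyl member one of 3.8 kcal/mol; between the two lies a gap of 1.9 kcal/mol, the propanoyl member being the lower. The phenyl member comes to a barrier of 17.4 kcal/mol in free energy, the propanoyl member to one of 16.2 kcal/mol: the propanoyl member has the lower barrier, by 1.2 kcal/mol. The change from electronic energy to free energy moves the phenyl member's barrier by +11.7 kcal/mol and the propanoyl member's by +12.4 kcal/mol; the gap between the two, counted as the propanoyl member's barrier less the phenyl member's, changes from -1.9 kcal/mol to -1.2 kcal/mol, by 0.7 kcal/mol. For the 84 pairs counted in this class, which 41 reactions make up, by size, the median move is 11.8 kcal/mol for a barrier and 0.2 kcal/mol for a gap, and eight gaps of ten move by 0.5 kcal/mol or less; taken over the 36 pairs whose gap is called in electronic energy: the same order in free energy in 33, the other order in none, too close to call in 3; this pair is one of those counted. With a further pair of the class in view, what the gap is in electronic energy serves as the estimate in free energy, and eight of ten stay within 0.5 kcal/mol of that; the barriers themselves move at least twice as far: 11.8 kcal/mol in the median against 0.2 kcal/mol; none of these numbers says how accurate the harmonic treatment is. The gap of this pair moves by 0.7 kcal/mol, which lies beyond the 0.5 kcal/mol that covers eight cases of ten; the pair's order holds: the propanoyl member has the lower barrier in electronic energy and in free energy.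

How often such an estimate holds was counted on some computed cases of the class; for further cases it may hold less often.

On the same geometries the more reliable ωB97M-V/def2-TZVP gives electronic barriers of 12.2 kcal/mol for the phenyl member and 11.3 kcal/mol for the propanoyl member. By those values the two barriers are too close to rank. In free energy, by the same corrections as above, they become 23.9 kcal/mol for the phenyl member and 23.7 kcal/mol for the propanoyl member, so there the two barriers are too close to rank.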